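What bonds change in the step `CC[N:4](O)[CH:5]=O.C[CH3:3]>>C[CH2:3][CH:5]=O.CC[NH:4]O`, and what margin does its barrier call for on a further step of its class? The ring of atoms in which the bonds change has four members at the saddle point: C3, H3, N4 and C5. The bonds that change in this step: a carbon-carbon bond forms, a hydrogen-nitrogen bond forms, a carbon-hydrogen bond breaks and a carbon-nitrogen bond breaks; the members of its class, steps that start from two molecules, drawn from a public data set and recomputed here, share this pattern. The sorting looks at the changing bonds and at which of them share an atom, at nothing beyond in the molecules; the members hold up to 10 non-hydrogen atoms. One reactant, `CC[N:4](O)[CH:5]=O`, is a formamide. Its nitrogen, N4, bears an ethyl group, a hydroxyl group and the formyl carbon C5, and C5 bears one hydrogen and a double bond to oxygen. The other reactant, `C[CH3:3]`, is ethane. C3 is one of its two carbons: it bears the methyl group, two hydrogens and the named hydrogen H3. In the ethane molecule C3-H3 breaks, and in the formamide N4-C5 breaks. C3 and C5 are joined as C3-C5 forms, and H3 is taken up by the nitrogen as N4-H3 forms. One product is propanal, `C[CH2:3][CH:5]=O`, whose new bond C3-C5 places an ethyl group on the aldehyde carbon C5. The other product is `CC[NH:4]O`, a hydroxylamine whose nitrogen N4 now bears the former H3 where the formyl carbon stood. The two barriers are taken from the separated molecules; one level serves throughout, B3LYP-D3(BJ)/def2-SVP, for geometries and harmonic frequencies too; free energies are for ideal gases at 1 atm each, 298.15 K; in this class two molecules meet at the saddle point. The Gibbs free energy of activation is the electronic barrier plus the changes in zero-point energy and thermal enthalpy, plus the entropy term, which is minus the temperature times the change in entropy. In electronic energy the barrier is 72.5 kcal/mol, in free energy 80.4 kcal/mol: this step's correction comes to +7.9 kcal/mol. By itself the entropy term is +10.7 kcal/mol: two molecules that moved freely are one unit at the saddle point, and that motion is now vibration. 130 steps of the class are counted: their median correction is +9.7 kcal/mol, and four of five run from +8.3 kcal/mol to +11.2 kcal/mol; this step's correction lies under that range. With 9.7 kcal/mol added, the electronic barrier met the barrier in free energy within 1.5 kcal/mol in at least four of five counted steps; the same serves for a further step of the class. 72.5 kcal/mol plus 9.7 kcal/mol makes 82.2 kcal/mol; computed: 80.4 kcal/mol; the gap, 1.8 kcal/mol, lies outside the margin.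

How often such an estimate holds was counted on some computed cases of the class; for further cases it may hold less often.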